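Read the groups off the drawing before believing anything: `Fc1cccc([CH2:7][OH:6])c1.COC[C:4](C)=[O:3]>>Fc1cccc([CH:7]=[O:6])c1.COC[C@H:4](C)[OH:3]`. C7 carries the fluorinated aryl ring, the hydroxyl oxygen O6, H7 and one further hydrogen. H6 sits on O6. C4 is the carbonyl carbon of the ketone, with O3 as its oxygen, a methyl group on one side and a methoxymethyl group on the other. Two bonds form, H7-C4 and H6-O3, and two break, H7-C7 and O6-H6. As drawn, C7-O6 rises to a double bond and C4-O3 drops to a single bond.

The step drawn here, read from left to right, is an uncatalysed transfer of two hydrogens from an alcohol to a carbonyl group.

The forecaster reasoned that H7 would have to pass as a hydride between two carbons with no metal or acid to polarise the carbonyl, and it thought this would fix the height of the barrier. The forecaster judged that neither the fluorine nor the methoxymethyl group would move that barrier by much. The forecaster reasoned that H6 would be light and mobile, and it reasoned that O6-H6 should change before H7-C4. The forecaster thought that O6 would then take on partial alkoxide character and push H7 across to C4. The forecaster expected the carbon-hydrogen distances to be roughly balanced at the saddle point, and it concluded that the transition state would be central. The forecaster expected no stable intermediate along the way and a path in one stage.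

Now to the calculation: here the level is B3LYP-D3(BJ)/def2-SVP in the gas phase, energies are told in electronic energy and a barrier is measured from the complex of the two partners, save where something else is named. Throughout, charges are IAO charges and bond orders are Wiberg bond orders in the IAO basis.

Where do H7 and H6 stand on the way up? Once 25% of the stretch of the path in which the bonds change lies behind, the electronic energy at B3LYP-D3(BJ)/def2-SVP in the gas phase has come to 18.6 kcal/mol above the complex of the two partners; H7-C4 measures 1.67 Å (bond order 0.12), H6-O3 measures 1.47 Å (0.17), H7-C7 measures 1.13 Å (0.80), O6-H6 measures 0.99 Å (0.70).

Where does the transition state lie? The transition state lies at 42% of the stretch of the path in which the bonds change.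

How high does that saddle point stand? It carries a 35.9 kcal/mol barrier above the complex of the two partners, in electronic energy at ωB97M-V/def2-TZVP//B3LYP-D3(BJ)/def2-SVP in the gas phase. The profile of the path itself carries a 29.8 kcal/mol barrier above the complex of the two partners, in electronic energy at B3LYP-D3(BJ)/def2-SVP in the gas phase. Concerning the height, the blind forecast of 38.0 kcal/mol for the barrier in electronic energy above the complex of the two partners at B3LYP-D3(BJ)/def2-SVP in the gas phase lies 8.2 kcal/mol over the calculated value. For the place of the saddle point, the blind forecast that the transition state would be central holds: the four forming and breaking bonds have made 49% of their change in bond order at the transition state, on average: by that measure (under 40% early, over 60% late) it is central; where it lies on the way, in per cent of the stretch, is another measure.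

Do the two forming bonds keep pace with each other? Along the path H6-O3 and H7-C4 change together. And the two bonds that break? Along the path H7-C7 and O6-H6 change together. As for the sequence, the blind forecast that O6-H6 would change before H7-C4 along the path stays open: the calculation does not settle it. The forecast that the path would run in one stage holds: along the path the bonds change in one stage.

Past the saddle point, what remains of H7-C7 and O6-H6? Once 50% of the stretch of the path in which the bonds change lies behind, the electronic energy at B3LYP-D3(BJ)/def2-SVP in the gas phase has come to 25.1 kcal/mol above the complex of the two partners; H7-C4 measures 1.19 Å (bond order 0.66), H6-O3 measures 1.03 Å (0.63), H7-C7 measures 1.50 Å (0.25), O6-H6 measures 1.38 Å (0.24).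

From the point at 50% of that stretch the energy has 21.0 kcal/mol yet to fall to the minimum at the product end of the path. The step as a whole has a reaction energy that comes to 4.1 kcal/mol between the minima at the two ends of the path, in electronic energy at B3LYP-D3(BJ)/def2-SVP in the gas phase.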